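`Br[C:5]([CH:6]=[CH2:2])=[CH2:3].O=C1C=C(Br)C(=O)[CH:9]=[CH:8]1`

Two bonds have to be made, C2-C8 and C3-C9, in `Br[C:5]([CH:6]=[CH2:2])=[CH2:3].O=C1C=C(Br)C(=O)[CH:9]=[CH:8]1>>O=C1C=C(Br)C(=O)[C@H:9]2[CH2:3][C:5](Br)=[CH:6][CH2:2][C@@H:8]12`. No bond is drawn as broken. C2-C6, C5-C3 and C8-C9 each drop to a single bond, and C6-C5 rises to a double bond. The atoms C2, C6, C5, C3, C9 and C8 then stand in a new ring of six atoms, while the ring double bond that bears bromine is drawn alike on both sides. As drawn, from left to right, this step is a Diels-Alder reaction.

How high is the barrier of this step? What follows is electronic energy at ωB97M-V/def2-TZVP on geometries from B3LYP-D3(BJ)/def2-SVP in the gas phase, with each barrier counted from the separated molecules, wherever nothing else is named. On that footing the calculation gives a barrier of 13.1 kcal/mol in electronic energy above the separated molecules at ωB97M-V/def2-TZVP//B3LYP-D3(BJ)/def2-SVP in the gas phase.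

Is that the one figure to quote, or does the saddle point carry another figure in each kind of energy? With the vibrational zero point included, the saddle point has a barrier of 14.7 kcal/mol in electronic energy with zero-point energy above the separated molecules at ωB97M-V/def2-TZVP//B3LYP-D3(BJ)/def2-SVP in the gas phase. Thermal terms bring in the enthalpy, and the saddle point stands at a barrier of 14.0 kcal/mol in enthalpy above the separated molecules at ωB97M-V/def2-TZVP//B3LYP-D3(BJ)/def2-SVP in the gas phase.

What of the free energy? The saddle point now stands at a barrier of 28.5 kcal/mol in free energy (harmonic, 1 atm) above the separated molecules at ωB97M-V/def2-TZVP//B3LYP-D3(BJ)/def2-SVP in the gas phase. And what of the treatment of the low modes? Handled the other way, they give a barrier of 29.4 kcal/mol in free energy (low modes after Grimme, 1 atm) above the separated molecules at ωB97M-V/def2-TZVP//B3LYP-D3(BJ)/def2-SVP in the gas phase.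

One choice remains open here. The standard state of a free energy for dissolved molecules is the fixed concentration of each species to which that free energy is referred. That reference gives a barrier of 26.6 kcal/mol in free energy (harmonic, 1 M) above the separated molecules at ωB97M-V/def2-TZVP//B3LYP-D3(BJ)/def2-SVP in the gas phase. With the other treatment of the low modes it gives a barrier of 27.5 kcal/mol in free energy (low modes after Grimme, 1 M) above the separated molecules at ωB97M-V/def2-TZVP//B3LYP-D3(BJ)/def2-SVP in the gas phase.

What do these steps look like at the level that produced the geometries? First, at B3LYP-D3(BJ)/def2-SVP in the gas phase, electronic energy with zero-point energy in place of electronic energy raises the barrier, counted from the separated molecules, by 1.6 kcal/mol. Then, at B3LYP-D3(BJ)/def2-SVP in the gas phase, enthalpy in place of electronic energy moves the barrier, counted from the separated molecules, by 0.9 kcal/mol: the two values count as about the same. Last, at B3LYP-D3(BJ)/def2-SVP in the gas phase, free energy (harmonic, 1 atm) in place of electronic energy raises the barrier, counted from the separated molecules, by 15.4 kcal/mol.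

Does the electronic barrier itself stay put when the geometries stay and the method changes? Keeping the structures of the saddle point and of the minima on both sides as B3LYP-D3(BJ)/def2-SVP gave them, the barrier in electronic energy above the separated molecules in the gas phase is 5.8 kcal/mol at B3LYP-D3(BJ)/def2-SVP, 9.8 kcal/mol at B3LYP-D3(BJ)/def2-TZVP, 4.1 kcal/mol at PBE0-D3(BJ)/def2-SVP, 10.5 kcal/mol at ωB97X-D/def2-SVP and 13.1 kcal/mol at ωB97M-V/def2-TZVP.

How does each of these stand against the level of the geometries? Take the same functional with another basis set. With B3LYP-D3(BJ)/def2-SVP as the reference, B3LYP-D3(BJ)/def2-TZVP//B3LYP-D3(BJ)/def2-SVP gives a barrier, counted from the separated molecules, that is 4.0 kcal/mol higher, in electronic energy in the gas phase. Now keep the basis set and change the functional. With B3LYP-D3(BJ)/def2-SVP as the reference, PBE0-D3(BJ)/def2-SVP//B3LYP-D3(BJ)/def2-SVP gives a barrier, counted from the separated molecules, that is 1.7 kcal/mol lower, in electronic energy in the gas phase. The remaining functional on that basis set comes next. With B3LYP-D3(BJ)/def2-SVP as the reference, ωB97X-D/def2-SVP//B3LYP-D3(BJ)/def2-SVP gives a barrier, counted from the separated molecules, that is 4.7 kcal/mol higher, in electronic energy in the gas phase.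

Where does the step lead? It leads to `O=C1C(Br)=CC(=O)[C@@H:8]2[CH2:2][CH:6]=[C:5](Br)[CH2:3][C@H:9]12`, with C2-C8 and C3-C9 as new bonds. The path has a -38.6 kcal/mol reaction energy in electronic energy between the minima at the two ends of the path at B3LYP-D3(BJ)/def2-SVP in the gas phase. The path also has a -42.1 kcal/mol reaction energy in electronic energy between the minima at the two ends of the path at ωB97M-V/def2-TZVP//B3LYP-D3(BJ)/def2-SVP in the gas phase.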